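What the forecaster had in front of it was the pair of structures, the bonds that change, the level, the medium and the question asked; it had no number of the calculation. The step as drawn is `CC/[N:5]=[C:9](\C)[O:7][C:3](=O)c1ccc(F)cc1>>CC[N:5]([C:9](C)=[O:7])[C:3](=O)c1ccc(F)cc1`. As drawn, from left to right, this step is a Mumm rearrangement.

In the reactant, C3 is a carbonyl carbon that carries the fluorophenyl ring and is bonded to O7. O7 is bonded to C9, which carries a methyl group and is double-bonded to N5, and N5 carries the ethyl group. In the product, N5 is bonded to the ethyl group, to C9 and to C3, and O7 stands on C9 as a carbonyl oxygen. The bond N5-C3 forms and the bond O7-C3 breaks, C9-O7 rises to a double bond, and C9-N5 drops to a single bond.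

The forecaster reasoned that the lone pair of N5 would attack C3 and that O7 would release that carbon. The forecaster thought N5 would be a decent nucleophile, since its lone pair would not be delocalized into a carbonyl. The barrier should be set by how far the two partial bonds could be compressed into the small circuit of N5, C9, O7 and C3, and not by electronic difficulty. The forecaster expected poor orbital overlap in that arrangement to weigh on the barrier. The fluorophenyl ring was thought to help modestly, and the ethyl and methyl groups were expected to be spectators. Both partial bonds to C3 were expected to be long and comparable. The forecaster concluded that bond making and breaking would be nearly synchronous. The forecaster judged that the geometry would resemble a tetrahedral adduct more than either end, and that the transition state should be called central.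

The energies come first. In what follows, the setting, unless another is named: electronic energy with zero-point energy, ωB97M-V/def2-TZVP//B3LYP-D3(BJ)/def2-SVP, the gas phase, with a barrier measured from the minimum at the reactant end of the path. The climb to the transition state comes out in the calculation as a barrier of 18.1 kcal/mol in electronic energy with zero-point energy above the minimum at the reactant end of the path at ωB97M-V/def2-TZVP//B3LYP-D3(BJ)/def2-SVP in the gas phase. The blind forecast of 27.0 kcal/mol for the barrier in electronic energy with zero-point energy above the minimum at the reactant end of the path at ωB97M-V/def2-TZVP//B3LYP-D3(BJ)/def2-SVP in the gas phase came out 8.9 kcal/mol too high. The step as a whole comes to a -13.7 kcal/mol reaction energy in electronic energy with zero-point energy between the minima at the two ends of the path at ωB97M-V/def2-TZVP//B3LYP-D3(BJ)/def2-SVP in the gas phase.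

Next is the geometry of the two bonds at C3. The transition state has a single imaginary frequency of 371i cm-1, and of the stretching of the two forming and breaking bonds in the imaginary mode, O7-C3 makes up 56%. The path begins with O7-C3 measuring 1.40 Å at the reactant end of the path. The optimised saddle structure then has O7-C3 measuring 1.75 Å at the transition state; the forecast of 1.85 Å for O7-C3 came out 0.10 Å too long, which counts as a hit. The new bond appears with N5-C3 measuring 1.86 Å. The forecast of 1.95 Å for N5-C3 came out 0.09 Å too long, which counts as a hit. The path ends with N5-C3 measuring 1.42 Å at the product end of the path.

The electronic description comes last. Bond orders are Wiberg bond orders in the IAO basis and charges are IAO charges, at B3LYP-D3(BJ)/def2-SVP. The nitrogen starts with a charge of -0.33 e on N5 at the reactant end of the path, and the computed structure at the saddle point carries a charge of -0.26 e on N5 at the transition state. The oxygen O7 goes from a charge of -0.36 e on O7 at the reactant end of the path to a charge of -0.44 e on O7 at the transition state. The carbon C3 goes from a charge of 0.53 e on C3 at the reactant end of the path to a charge of 0.49 e on C3 at the transition state. The two bonds at C3 appear as N5-C3 with a bond order of 0.45 and O7-C3 with a bond order of 0.50. The two bonds at C9 appear as C9-O7 with a bond order of 1.27 and C9-N5 with a bond order of 1.57. N5-C3 has covered 42% of the way to its product bond order, and O7-C3 has covered 46% of the way to its product bond order. On average the two forming and breaking bonds stand at 44% of their change in bond order, with a synchronicity of 0.95 at the transition state. At the transition state, O7-C3 and N5-C3 are about equally far along. As for the position of the transition state along the path, the blind forecast that the transition state would be central holds: the saddle point is central.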